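The forecaster's first thought on seeing `Cn1ccc(N)c1` next to `[CH2-][N+]1=CC=C(N)C1` would be that a hydrogen crosses the ring nitrogen. Let us put the labelled version on the board, `N[c:8]1[cH:10][cH:6][n:3]([CH3:4])[cH:9]1>>N[C:8]1=[CH:10][CH:6]=[N+:3]([CH2-:4])[CH2:9]1`, and read it slowly. H4 sits on the methyl carbon C4. C4 is bonded to N3, and N3 is bonded to the ring carbon C9. In the drawn product C4-H4 breaks and C9-H4 forms. The reacting atoms C4, N3, C9 and H4 therefore make a ring of four atoms at the saddle point. In the product as drawn, C9 carries two hydrogens, N3 bears a formal positive charge and C4 a formal negative one.

Now the forecaster's reasoning, before we look at any number. The forecaster argued that saturating C9 should cost the five-membered ring its cyclic delocalisation. It reasoned that the product, with a carbanion next to a positively charged nitrogen, would be a high-energy tautomer. It thought that the amino group would do nothing to ease that carbanion. The step was therefore expected to run strongly against the energy. The forecaster held that a hydrogen shift across a single atom would be costly in its own right, and it reasoned that the migrating hydrogen could not overlap well with both carbons at once. With the expected energy cost of the product added, the barrier should come out very high. From the same cost the forecaster inferred that the transition state should look like the product, with H4 expected to sit closer to C9 than to C4. The departing bond should then be stretched well beyond its normal length, and the forming bond should be the shorter of the two.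

What does the geometry of the calculation look like? We start with the bond that is given up, and the calculation gives a C4-H4 distance of 1.10 Å at the reactant end of the path. At the saddle point we find that C9-H4 at the transition state, 1.30 Å, is shorter than C4-H4, 1.69 Å. The new bond ends with a C9-H4 distance of 1.10 Å at the product end of the path.

How far along are the two bonds electronically? A word on terms before that: by bond order is meant the Wiberg bond order in the IAO basis, by charge the IAO charge, at B3LYP-D3(BJ)/def2-SVP. The calculation gives a bond order of 0.58 for C9-H4 at the transition state and a bond order of 0.34 for C4-H4. Expressed as progress, C9-H4 has covered 61% of the way to its product bond order, and C4-H4 has covered 65% of the way to its product bond order. On the course of the transfer, along the path C4-H4 and C9-H4 change together, and the path runs in one stage. We can also ask where the charge goes on the methyl carbon. The calculation gives a charge of -0.27 e on C4 at the reactant end of the path and then a charge of -0.51 e on C4 at the transition state.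

Now we need the energies, and the convention comes with them: barriers are counted from the minimum at the reactant end of the path; unless something else is named they are given in electronic energy, in the gas phase, at M06-2X/def2-TZVP//B3LYP-D3(BJ)/def2-SVP. For the climb to the four-membered saddle point the calculation gives a 92.2 kcal/mol barrier in electronic energy above the minimum at the reactant end of the path at M06-2X/def2-TZVP//B3LYP-D3(BJ)/def2-SVP in the gas phase. For the step as a whole it gives a reaction energy of 49.8 kcal/mol in electronic energy between the minima at the two ends of the path at M06-2X/def2-TZVP//B3LYP-D3(BJ)/def2-SVP in the gas phase.

That leaves the forecast to be gone through, item by item. On the height of the climb, the blind forecast of 88.0 kcal/mol for the barrier in electronic energy above the minimum at the reactant end of the path at M06-2X/def2-TZVP//B3LYP-D3(BJ)/def2-SVP in the gas phase came out 4.2 kcal/mol too low. On where the saddle point lies along the path, the blind forecast that the transition state would be late holds: the saddle point is late. On the bond to the ring carbon, the blind forecast of 1.36 Å for C9-H4 at the transition state came out 0.06 Å too long, which counts as a hit. On the bond to the methyl carbon, the forecast of 1.46 Å for C4-H4 came out 0.23 Å too short.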